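The forecaster's first thought went to the two molecules on the left of the arrow. Drawn with its atom labels, the step is `c1ccc([N+:8](=[CH2:6])[O-:3])cc1.C/[CH:9]=[CH:4]\CC#N>>C[C@@H:9]1[O:3][N:8](c2ccccc2)[CH2:6][C@@H:4]1CC#N`. The step drawn here, read from left to right, is a 1,3-dipolar cycloaddition of a nitrone to an alkene. Partner A is `[CH2:6]=[N+:8]([O-:3])c1ccccc1`, which bears O3, C6 and N8, and partner B is `C/[CH:9]=[CH:4]\CC#N`, which bears C4 and C9. In partner A, N8 carries a phenyl group and a formal positive charge, with a double bond to the methylene carbon C6 and a single bond to O3, which carries the formal negative charge. In partner B, the double bond C4-C9 has a cyanomethyl group on C4 and a methyl group on C9, drawn cis to each other. On the right of the arrow, C6-C4 and O3-C9 are new bonds, C6-N8 drops to a single bond and C4-C9 drops to a single bond. O3, N8, C6, C4 and C9 now make up a five-membered ring.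

The forecaster judged that C6-C4 and O3-C9 should form in one concerted step. The forecaster reasoned that the alkene of partner B should be essentially unactivated. It argued that the cyanomethyl group on C4 should withdraw only weakly through its saturated carbon, and that the methyl group on C9 should donate mildly. It reasoned that the two cis substituents should add to the barrier, and that the small methylene end at C6 should keep this penalty moderate. It expected little polarization, so it concluded that the two bonds should form fairly synchronously. The forecaster pictured both forming bonds as still long at the transition state, and it expected O3-C9 to be somewhat the longer. From these points the forecaster inferred a figure for the barrier. The forecaster pictured a transition state central between reactants and product. It reasoned that a concerted step with a moderate release of energy should look that way.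

The calculation takes up the geometry of the step. The path has a single stage. The optimised saddle point has a C6-C4 distance of 2.21 Å at the transition state. The forecast of 2.18 Å for C6-C4 came out 0.03 Å too short, which counts as a hit. For the bond from the oxygen end, the same structure shows an O3-C9 distance of 2.17 Å. The forecast of 2.30 Å for O3-C9 came out 0.13 Å too long, which counts as a hit. The closed ring has a C6-C4 distance of 1.55 Å at the product end of the path and an O3-C9 distance of 1.45 Å.

The electronic side of the saddle point comes next. The charges are IAO charges and the bond orders are of Wiberg's kind, in the IAO basis, at B3LYP-D3(BJ)/def2-SVP. The two new bonds appear as C6-C4 with a bond order of 0.37 at the transition state and O3-C9 with a bond order of 0.30. Elsewhere in the ring the structure has C6-N8 with a bond order of 1.36, C4-C9 with a bond order of 1.52 and N8-O3 with a bond order of 1.21. Measured along the path, C6-C4 stands at 38% of its change in bond order, and O3-C9 stands at 32% of its change in bond order. The two forming bonds have made 35% of their change in bond order on average, with a synchronicity of 0.92 at the transition state. The blind forecast that the transition state would be central does not hold: this is an early transition state.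

Turning to energies, here the level is ωB97M-V/def2-TZVP//B3LYP-D3(BJ)/def2-SVP in the gas phase, energies are told in electronic energy and a barrier is measured from the complex of the two partners, save where something else is named. The separate partners offer their frontier orbitals: partner A has the HOMO of partner A at -6.2 eV at B3LYP-D3(BJ)/def2-SVP and the LUMO of partner A at -1.6 eV at B3LYP-D3(BJ)/def2-SVP. Partner B has the HOMO of partner B at -7.4 eV at B3LYP-D3(BJ)/def2-SVP and the LUMO of partner B at -0.2 eV at B3LYP-D3(BJ)/def2-SVP. The gap from the HOMO of partner A to the LUMO of partner B at B3LYP-D3(BJ)/def2-SVP, 5.9 eV, and the gap from the HOMO of partner B to the LUMO of partner A at B3LYP-D3(BJ)/def2-SVP, 5.8 eV, are about the same. Reaching the shape of the saddle point has its price, and the electronic distortion energy of partner B at B3LYP-D3(BJ)/def2-SVP in the gas phase, 8.0 kcal/mol, is smaller than that of partner A, 10.6 kcal/mol. Against this price stands an electronic interaction energy of -17.1 kcal/mol between the two distorted partners at the transition state at B3LYP-D3(BJ)/def2-SVP in the gas phase. Over the whole step the calculation gives a reaction energy of -31.8 kcal/mol at ωB97M-V/def2-TZVP//B3LYP-D3(BJ)/def2-SVP in the gas phase, in electronic energy, between the minima at the two ends of the path. The climb to the saddle point remains as the last question. The barrier in electronic energy above the complex of the two partners in the gas phase, always with the saddle point and the minima on both sides as optimised at B3LYP-D3(BJ)/def2-SVP, comes to 13.1 kcal/mol at B3LYP-D3(BJ)/def2-SVP, 15.1 kcal/mol at B3LYP-D3(BJ)/def2-TZVP, 11.5 kcal/mol at PBE0-D3(BJ)/def2-SVP, 16.7 kcal/mol at ωB97X-D/6-311+G(d,p) and 16.1 kcal/mol at ωB97M-V/def2-TZVP. The blind forecast of 19.0 kcal/mol for the barrier in electronic energy above the complex of the two partners at ωB97M-V/def2-TZVP//B3LYP-D3(BJ)/def2-SVP in the gas phase came out 2.9 kcal/mol too high.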